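`C=C/[CH:7]=[CH:1]\[CH:6]=[CH:9]/[CH2:2]C1CCC1>>C=C[CH2:7]/[CH:1]=[CH:6]\[CH:9]=[CH:2]\C1CCC1`

`C=C/[CH:7]=[CH:1]\[CH:6]=[CH:9]/[CH2:2]OC(C)C>>C=C[CH2:7]/[CH:1]=[CH:6]\[CH:9]=[CH:2]\OC(C)C`

As drawn, from left to right, either reaction is a [1,5]-sigmatropic hydrogen shift.

What stays the same in both: the reacting frame. The cyclobutyl member and the isopropoxy member are each an open-chain triene. A terminal vinyl group sits on C7, and the chain runs on through C1, C6 and C9 to C2, with double bonds at C1-C7 and C9-C6. C2 is the saturated carbon at the other end and carries two hydrogens, H2 among them. H2 is the atom that travels: the H2-C2 bond breaks and the H2-C7 bond forms. In the same step, C2-C9 rises to a double bond, C6-C1 rises to a double bond, C9-C6 drops to a single bond and C1-C7 drops to a single bond.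

The one change is the group on C2, so it stands directly on a reacting atom, the carbon whose bond to H2 breaks. The cyclobutyl group is a four-membered carbon ring bound through a ring carbon. The isopropoxy group is bound through its oxygen.

Each product is again an open chain. C7 is now a saturated carbon holding the former H2 and a second hydrogen, between the vinyl group and a diene running C1, C6, C9, C2. The varied group stays on C2, now a double-bonded carbon at the end of that diene.

The zero of both barriers is the reactant at its lowest located minimum; the geometries come from the gas phase for both media; every barrier below is an electronic energy at B3LYP-D3(BJ)/def2-SVP; a gap is called only where it is larger than 1.0 kcal/mol.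

In the gas phase the calculation gives 39.7 kcal/mol for the cyclobutyl member and 34.6 kcal/mol for the isopropoxy member; the gap is 5.1 kcal/mol, and the lower barrier is the isopropoxy member's.

The cyclobutyl member comes to a barrier of 40.2 kcal/mol in a conductor-like polarizable continuum model of toluene, the isopropoxy member to one of 35.0 kcal/mol, a gap of 5.2 kcal/mol with the isopropoxy member as the lower.

Between the gas phase and the conductor-like model of toluene the two barriers move by +0.5 kcal/mol (the cyclobutyl member) and +0.4 kcal/mol (the isopropoxy member); with its sign, as the isopropoxy member's barrier less the cyclobutyl member's, the gap reads -5.1 kcal/mol and then -5.2 kcal/mol: a move of 0.1 kcal/mol.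

Over 243 counted pairs, made of 139 reactions of this class, a barrier's move has a median size of 0.3 kcal/mol, a gap's move one of 0.1 kcal/mol, and eight of ten gaps move by no more than 0.2 kcal/mol; where the gap is called in the gas phase, in 113 pairs, the order holds in the conductor-like model of toluene in 109, turns in none and is too close to call in 4; the class's count takes in this pair too.

If a further pair of this class is in question, the gap in the gas phase stands for the gap in the conductor-like model of toluene, give or take 0.2 kcal/mol in eight cases of ten; a single barrier is another matter: its median move, 0.3 kcal/mol, is at least twice the gap's, 0.1 kcal/mol; what is counted is what the change of medium does to a pair's gap, not the error of the continuum model.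

This pair's own move of the gap, 0.1 kcal/mol, lies within the 0.2 kcal/mol that covers eight cases of ten; the pair's order holds: the isopropoxy member has the lower barrier in the gas phase and in the conductor-like model of toluene.

How often such an estimate holds was counted on some computed cases of the class; for further cases it may hold less often.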